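`[Cl:1][C:6][Cl:3].FC(F)C[C:7]#[CH:5]>>FC(F)C[C:7]1=[CH:5][C:6]1([Cl:1])[Cl:3]`

`[Cl:1][C:6][Cl:3].CCOC[C:7]#[CH:5]>>CCOC[C:7]1=[CH:5][C:6]1([Cl:1])[Cl:3]`

One class holds both reactions shown: taken from left to right as drawn, either one is an addition of a singlet carbene to an alkyne (a cyclopropene forms).

In both the difluoromethyl member and the ethoxy member, the left-hand side holds the same carbene, with C6 bearing the chlorine atoms Cl1 and Cl3, and a terminal alkyne whose triple bond joins C7 to C5, with C5 carrying the terminal hydrogen. The right-hand side of each holds a cyclopropene, a three-membered ring of C5, C6 and C7. Two bonds are new there: C6-C5 forms and C6-C7 forms. C5-C7 drops to a double bond, and no bond is gone outright. The one group that is changed stands on the methylene carbon attached to C7: a difluoromethyl group in the difluoromethyl member, and an ethoxy group, bound through its oxygen, in the ethoxy member. On both sides of each reaction, that methylene carbon separates the group from C7, so the group stands on no atom whose bonds change.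

Lower means more negative or less positive, and a lower member is named only where the two differ by more than 1.0 kcal/mol; the same structures, those optimised in the gas phase, are used in both media; right-hand side less left-hand side, taken between the separate, relaxed molecules of the two sides: that is either member's reaction energy; what is compared throughout is the electronic reaction energy at B3LYP-D3(BJ)/def2-SVP. The reaction energies in the gas phase are -71.7 kcal/mol (the difluoromethyl member) and -73.2 kcal/mol (the ethoxy member): a difference of 1.5 kcal/mol, and the ethoxy member lies lower. The difluoromethyl member has a reaction energy of -71.1 kcal/mol in a conductor-like polarizable continuum model of acetonitrile, the ethoxy member one of -72.6 kcal/mol, so that the ethoxy member lies 1.5 kcal/mol lower. On paper, the ethoxy member's reaction forwards and the difluoromethyl member's backwards add up to an exchange, whose energy is the ethoxy member's reaction energy less the difluoromethyl member's. The difluoromethyl member's reaction energy shifts by +0.6 kcal/mol between the gas phase and the conductor-like model of acetonitrile; the ethoxy member's shifts by +0.6 kcal/mol: the difference stays at -1.5 kcal/mol, the same to the tenth. In this class, where 177 pairs of 135 reactions are counted, the median sizes are 0.4 kcal/mol for the shift of a reaction energy and 0.3 kcal/mol for the change of a difference; in eight pairs out of ten the change stays at 0.7 kcal/mol or less; 79 pairs can be ranked in the gas phase, and in the conductor-like model of acetonitrile the ranking is unchanged in 67, reversed in none and lost, as too close, in 12; that count includes this pair. If a further pair from the class is to be judged, the difference in the gas phase serves as the estimate in the conductor-like model of acetonitrile, to within 0.7 kcal/mol eight times out of ten; the lower member stays the lower in 67 of 79 pairs that can be ranked; for a single reaction energy the median shift is 0.4 kcal/mol, above the difference's 0.3 kcal/mol yet under two times that; agreement between the two settings is counted; the accuracy of the continuum model is a separate matter. In this pair the difference is the same to the tenth at both settings, within the rule's 0.7 kcal/mol; and the ethoxy member keeps the lower reaction energy from the gas phase to the conductor-like model of acetonitrile.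

How often such an estimate holds was counted on some computed cases of the class; for further cases it may hold less often.

With the geometries unchanged, a better level, ωB97M-V/def2-TZVP, gives gas-phase reaction energies of -66.3 kcal/mol for the difluoromethyl member and -67.2 kcal/mol for the ethoxy member.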